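What I check on any substrate is which groups sit on or next to the reacting atoms, and here the drawing is this: `CS[C:2](=[S:7])[O:3][CH2:9][CH2:4]C1CC1>>CS[C:2]([SH:7])=[O:3].C1CC1[CH:4]=[CH2:9]`.

The step drawn here, read from left to right, is a Chugaev elimination.

The starting molecule is `CS[C:2](=[S:7])[O:3][CH2:9][CH2:4]C1CC1`. Its centre is C2, a carbon with three neighbours: a methylthio group, the double-bonded sulfur S7 and the oxygen O3. O3 carries an alkyl chain two carbons long. C9 is the methylene next to oxygen; it bears two hydrogens and is bonded to O3 and C4. C4 is the second methylene of the chain; it bears H4 and one other hydrogen, and it is bonded to C9 and to a cyclopropyl group. That group is a three-membered ring of carbons, joined to C4 through one of its carbons, and none of its bonds stands among those that change. The methylthio group also stays as drawn, with its sulfur bonded to C2 on both sides of the arrow.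

H4 passes from carbon to sulfur: the H4-C4 bond breaks and H4-S7 forms. The C9-O3 bond breaks as well, which cuts the chain away from oxygen. At the saddle point the atoms S7, C2, O3, C9, C4 and H4 form a ring of six atoms. Two molecules come away. In `[CH2:9]=[CH:4]C1CC1`, C4-C9 rises to a double bond, so C4 now bears one hydrogen and the cyclopropyl group, and C9 is an end methylene. In `CS[C:2](=[O:3])[SH:7]`, O3-C2 rises to a double bond, C2-S7 drops to a single bond, and S7 now bears the former H4 as a thiol.

Electronic energies in the gas phase, barriers from the reactant at its lowest located minimum; both levels on geometries from B3LYP-D3(BJ)/def2-SVP. 47.3 kcal/mol at M06-2X/def2-TZVP, 45.3 kcal/mol at ωB97M-V/def2-TZVP: this step's barrier moves by -2.0 kcal/mol between the two. Eight of ten of the 94 steps of its class computed alike show a move between -2.0 kcal/mol and -1.1 kcal/mol, with a median of -1.6 kcal/mol: this step lies at the lower edge of that span. A next step of this class computed alike: its barrier at M06-2X/def2-TZVP plus the class's median, give or take 0.5 kcal/mol, is what to expect at ωB97M-V/def2-TZVP: it held in eight of ten or more of these steps. On this step itself 47.3 kcal/mol with the median added gives 45.7 kcal/mol, 0.4 kcal/mol from the 45.3 kcal/mol at ωB97M-V/def2-TZVP: within that allowance; without the median added the miss is 2.0 kcal/mol; this step is one of the 94 steps counted.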